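`FC(F)(F)[S@:8]([S:9][CH3:1])=[O:6]`

In the reaction as drawn, a trifluoromethyl group sits on S8, which bears O6 as its sulfinyl oxygen, and a methyl group, with C1 as its carbon, sits on S9: `FC(F)(F)[S@:8]([S:9][CH3:1])=[O:6]>>[CH2:1]=[S:9].FC(F)(F)[S:8][OH:6]`. As drawn, from left to right, this step is a syn elimination of a thiosulfinate over five centres, giving a thiocarbonyl compound and a sulfenic acid.

The left side holds one molecule, the thiosulfinate `[CH3:1][S:9][S@:8](=[O:6])C(F)(F)F`, in which S8 is drawn as a stereocentre. The right side holds two: the thiocarbonyl compound `[CH2:1]=[S:9]`, which is thioformaldehyde and contains C1 and S9, and the sulfenic acid `[OH:6][S:8]C(F)(F)F`, which contains S8, O6 and H1 and bears the trifluoromethyl group. The S9-S8 bond breaks, placing the two sulfur atoms in separate molecules. The H1-C1 bond breaks, and the H1-O6 bond forms, giving the acid its hydroxyl group. C1-S9 rises to a double bond, and C1 becomes a methylene end. S8-O6 drops to a single bond, and S8 is the sulfur of the sulfenic acid on the product side. At the transition state the reacting atoms form a ring of five atoms.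

Both reaction energies are differences between the separate, relaxed molecules of the two sides, product side less reactant side; throughout this class one molecule becomes two; the level is B3LYP-D3(BJ)/def2-SVP in the gas phase, for geometries and harmonic frequencies too; free energies are for ideal gases at 298.15 K, each species at 1 atm. For this step the calculation gives a reaction energy of 16.6 kcal/mol in electronic energy and of 2.8 kcal/mol in free energy: its correction is -13.8 kcal/mol. -11.7 kcal/mol is the entropy term by itself: splitting one molecule into two trades vibration for translation and rotation; beside the entropy term stands -2.1 kcal/mol of zero-point energy and thermal enthalpy. For the 8,144 computed steps of whatever class in which one molecule becomes two, the largest with 24 non-hydrogen atoms, the corrections centre on a median of -15.1 kcal/mol, with four in five between -17.1 kcal/mol and -13.3 kcal/mol; for a step whose class is not counted, that gives: electronic reaction energy less 15.1 kcal/mol, margin 2.0 kcal/mol. The margin is too narrow for some kinds of splitting, though, which take off about 18 kcal/mol. Narrowed to this class (83 counted steps) the median correction is -14.2 kcal/mol and four in five fall between -15.4 kcal/mol and -13.5 kcal/mol; this step's own correction lies inside that range. The finer rule puts the reaction energy in free energy of a further step of the class at its electronic reaction energy less 14.2 kcal/mol, margin 1.2 kcal/mol (how far that range reaches from its median); the margins told here describe the correction's spread, not the reaction energy's accuracy. For this step the coarser estimate is 1.5 kcal/mol, the computed value 2.8 kcal/mol: 1.3 kcal/mol away, inside the coarser rule's margin of 2.0 kcal/mol. Worked with the class's median, 16.6 kcal/mol less 14.2 kcal/mol comes to 2.4 kcal/mol, 0.4 kcal/mol from the computed 2.8 kcal/mol, inside the class's margin of 1.2 kcal/mol; the nearer estimate is the class's.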